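I start with the drawing: `c1ccc([CH:2]=[N+:6]=[N-:9])cc1.c1coc(C[C:8]#[CH:5])n1>>c1ccc([C@H:2]2[N:6]=[N:9][CH:5]=[C:8]2Cc2ncco2)cc1`. C2 bears a phenyl group and one hydrogen. C2 also carries the diazo nitrogens, N6 and then N9. The partner is `[CH:5]#[C:8]Cc1ncco1`. Its triple bond joins C8 and C5. C5 bears a hydrogen. C8 bears a methylene group, and that group leads to a five-membered ring holding oxygen and nitrogen.

Now the second member: `CN(C)C(=O)[CH:2]=[N+:6]=[N-:9]`. The partner stays the same. The one change is the group on C2, dimethylcarbamoyl where phenyl stood. So the varied group sits directly on an atom that gains a bond.

I mark what must happen. C2-C8 forms. N9-C5 forms. C2-N6 drops to a single bond, and C5-C8 drops from a triple to a double bond. The product ring has five atoms: C2, N6, N9, C5 and C8.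

The forecaster reasoned that the alkyne offers nothing as an acceptor. It expected the occupied frontier level of the dipole to govern the reaction. It thought the carbonyl of the dimethylcarbamoyl group would pull electron density from C2. It reasoned that the phenyl group would act as a weak donor and make C2 more nucleophilic. The forecaster concluded that the phenyl member would have the lower barrier, and it guessed a size for the gap.

The setting, unless another is named: electronic energy, ωB97M-V/def2-TZVP//B3LYP-D3(BJ)/def2-SVP, the gas phase, with a barrier measured from the separated molecules. On the ordering of the two members, the blind forecast that the phenyl member would have the lower barrier holds: the barrier in electronic energy above the separated molecules at ωB97M-V/def2-TZVP//B3LYP-D3(BJ)/def2-SVP in the gas phase for the phenyl member, 13.4 kcal/mol, is lower than that for the dimethylcarbamoyl member, 19.5 kcal/mol. The blind forecast of 3.0 kcal/mol for the gap by which the phenyl member would lie below the other, both barriers taken in electronic energy above the separated molecules at ωB97M-V/def2-TZVP//B3LYP-D3(BJ)/def2-SVP in the gas phase, came out 3.1 kcal/mol too small. In the calculation, the barrier in electronic energy above the separated molecules at ωB97M-V/def2-TZVP//B3LYP-D3(BJ)/def2-SVP in the gas phase of the dimethylcarbamoyl member lies 6.1 kcal/mol above that of the phenyl member.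

Now I look at the two transition states. By bond order is meant the Wiberg bond order in the IAO basis, at B3LYP-D3(BJ)/def2-SVP. The changed group sits on C2. The bond to ask about is C2-C8. The phenyl member shows C2-C8 at 2.26 Å and N9-C5 at 2.25 Å at the transition state of the phenyl member. The dimethylcarbamoyl member shows C2-C8 at 2.27 Å and N9-C5 at 2.20 Å at the transition state of the dimethylcarbamoyl member. The two members are about the same in the C2-C8 distance, the share of its change in bond order that C2-C8 has made and the share of its change in bond order that N9-C5 has made, all at the transition state.

I turn to the far end of the dipole, at N9. N9-C5 at the transition state of the dimethylcarbamoyl member, 2.20 Å, is shorter than that bond at the transition state of the phenyl member, 2.25 Å.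

How evenly do the two new bonds form? C2-C8 and N9-C5 are about equally far along at the transition state of the dimethylcarbamoyl member.

Where does the saddle point sit on the path? The transition state is early in both members.

Where does the step end? The reaction energy in electronic energy between the separate, relaxed molecules of the two sides at ωB97M-V/def2-TZVP//B3LYP-D3(BJ)/def2-SVP in the gas phase for the dimethylcarbamoyl member, -54.8 kcal/mol, is higher than that for the phenyl member, -55.9 kcal/mol.

I have one more pair of barriers to set down. The barrier in electronic energy above the separated molecules at B3LYP-D3(BJ)/def2-SVP in the gas phase for the dimethylcarbamoyl member, 12.2 kcal/mol, is higher than that for the phenyl member, 8.6 kcal/mol.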